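`CC[C:6](CC)([CH2:2]C(=O)C(F)(F)F)[S@@:3](C)=[O:7]`

Let us start at the board with what sits around the reacting atoms. C6 carries two ethyl groups, C2 and the sulfinyl sulfur S3. S3 carries a methyl group and the oxygen O7. C2 carries H2 and a carbonyl group that bears a trifluoromethyl group. We write the whole step out: `CC[C:6](CC)([CH2:2]C(=O)C(F)(F)F)[S@@:3](C)=[O:7]>>CC[C:6](CC)=[CH:2]C(=O)C(F)(F)F.C[S:3][OH:7]`. Reading across, the H2-O7 bond forms, and the H2-C2 and C6-S3 bonds break. The C2-C6 bond rises to a double bond, the S3-O7 bond drops to a single bond, and the sulfur leaves with O7 and H2 in a separate small molecule.

The step drawn here, read from left to right, is a sulfoxide syn elimination.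

What would we say from these structures alone? The forecaster reasoned that the C6-S3 bond would be weak at a tertiary carbon. It reasoned that H2 would be acidic beside a ketone carrying the trifluoromethyl group. The forecaster expected conjugation into that carbonyl to ease the negative character developing at C2. The forecaster argued that both features should push the barrier down. The forecaster reasoned that the reaction would trade a weak carbon-sulfur bond and a carbon-hydrogen bond for an oxygen-hydrogen bond and a conjugated double bond. It expected the electronic energy to land uphill with one molecule splitting in two.

We need a common footing before any energy: unless the sentence names something else, read every energy as electronic energy at ωB97M-V/def2-TZVP on geometries from B3LYP-D3(BJ)/def2-SVP in the gas phase and every barrier as measured from the reactant at its lowest located minimum. The calculation arrives at a barrier that comes to 23.8 kcal/mol above the reactant at its lowest located minimum, in electronic energy at ωB97M-V/def2-TZVP//B3LYP-D3(BJ)/def2-SVP in the gas phase. The blind forecast of 23.0 kcal/mol for the barrier in electronic energy above the reactant at its lowest located minimum at ωB97M-V/def2-TZVP//B3LYP-D3(BJ)/def2-SVP in the gas phase was 0.8 kcal/mol too low, which counts as a hit.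

Now we keep this saddle point and change the kind of energy. Zero-point energy comes first, and with it we have a barrier that comes to 19.9 kcal/mol above the reactant at its lowest located minimum, in electronic energy with zero-point energy at ωB97M-V/def2-TZVP//B3LYP-D3(BJ)/def2-SVP in the gas phase. The enthalpy of activation is the difference in enthalpy between the saddle point and the reactant, so it adds zero-point and thermal energy terms to the bare electronic difference. On that footing we write a barrier that comes to 20.0 kcal/mol above the reactant at its lowest located minimum, in enthalpy at ωB97M-V/def2-TZVP//B3LYP-D3(BJ)/def2-SVP in the gas phase. Free energy brings us to a barrier that comes to 18.5 kcal/mol above the reactant at its lowest located minimum, in free energy (harmonic, 1 atm) at ωB97M-V/def2-TZVP//B3LYP-D3(BJ)/def2-SVP in the gas phase. A separate treatment of the low modes gives a barrier that comes to 19.2 kcal/mol above the reactant at its lowest located minimum, in free energy (low modes after Grimme, 1 atm) at ωB97M-V/def2-TZVP//B3LYP-D3(BJ)/def2-SVP in the gas phase. The standard state is the last thing on this list, and changing it gives a barrier that comes to 18.5 kcal/mol above the reactant at its lowest located minimum, in free energy (harmonic, 1 M) at ωB97M-V/def2-TZVP//B3LYP-D3(BJ)/def2-SVP in the gas phase, and a barrier that comes to 19.2 kcal/mol above the reactant at its lowest located minimum, in free energy (low modes after Grimme, 1 M) at ωB97M-V/def2-TZVP//B3LYP-D3(BJ)/def2-SVP in the gas phase.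

Next we hold the structures still and change the method. Keeping the structures of the saddle point and of the minima on both sides as B3LYP-D3(BJ)/def2-SVP gave them, the barrier in electronic energy above the reactant at its lowest located minimum in the gas phase is 15.6 kcal/mol at B3LYP-D3(BJ)/def2-SVP, 19.4 kcal/mol at B3LYP-D3(BJ)/6-31G(d), 18.1 kcal/mol at ωB97X-D/def2-SVP and 23.8 kcal/mol at ωB97M-V/def2-TZVP. We can take the steps one at a time. Going from B3LYP-D3(BJ)/def2-SVP to B3LYP-D3(BJ)/6-31G(d)//B3LYP-D3(BJ)/def2-SVP, in electronic energy in the gas phase, raises the barrier, counted from the reactant at its lowest located minimum, by 3.8 kcal/mol. Likewise, going from B3LYP-D3(BJ)/def2-SVP to ωB97X-D/def2-SVP//B3LYP-D3(BJ)/def2-SVP, in electronic energy in the gas phase, raises the barrier, counted from the reactant at its lowest located minimum, by 2.5 kcal/mol.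

Where does the step lead? The path ends with a reaction energy of 6.8 kcal/mol between the minima at the two ends of the path, in electronic energy at ωB97M-V/def2-TZVP//B3LYP-D3(BJ)/def2-SVP in the gas phase. The same path carries a reaction energy of -2.4 kcal/mol between the minima at the two ends of the path, in electronic energy at B3LYP-D3(BJ)/def2-SVP in the gas phase. Separation leaves a reaction energy of 13.3 kcal/mol between the separate, relaxed molecules of the two sides, in electronic energy at ωB97M-V/def2-TZVP//B3LYP-D3(BJ)/def2-SVP in the gas phase. The blind forecast of 4.0 kcal/mol for the reaction energy in electronic energy between the separate, relaxed molecules of the two sides at ωB97M-V/def2-TZVP//B3LYP-D3(BJ)/def2-SVP in the gas phase was 9.3 kcal/mol too low.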